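`[c:6]1(-[c:4]2ccc(cc2)Cn2c(c(Cl)nc2CCCC)CO)ccc[cH:1][c:2]1-[c:3]1[nH:8]nn[c:7]1[C:10]#N`

We begin at C2-C3, the single bond joining a benzene ring to a triazole ring, and this is the bond that turns. The whole molecule stands on the board: `[c:6]1(-[c:4]2ccc(cc2)Cn2c(c(Cl)nc2CCCC)CO)ccc[cH:1][c:2]1-[c:3]1[nH:8]nn[c:7]1[C:10]#N`. C6 sits beside C2 on the benzene ring and carries, through C4-C6, a second benzene ring; that ring runs on through a methylene group to an imidazole ring with butyl, chloro and hydroxymethyl groups. We set those far groups aside and keep our eyes on the rings at C2 and C3. The motion is a biaryl-type turn through the plane. We take every shape and every energy below from a single calculated path. The geometries and energies were computed with OrbMol v2, a neural network potential. Around C2-C3, C6 bears an aryl ring, C1 bears a hydrogen, C7 bears a cyano group and N8 bears a hydrogen. These neighbours meet in pairs as the rings swing through, and the drawing leaves the pairing open. Which pairs meet at the top? How far do the ring planes travel? Does C2-C3 stretch on the way, and does the angle at C2 open? Does the ring on C6 stay still while this happens? How large is the barrier, in electronic energy and in free energy? Does the finish lie level with the outset? We take the shape first. At the top C6 faces N8 and C1 faces C7. The angle between the two ring planes moves from about 45° through 0° at the top to about 40°. At the top the torsion C6-C2-C3-C7 comes to 180°. We look at the pairs in turn. At the top, where C6 meets N8, C4···H8 is down to 2.26 Å. At the top, where C1 meets C7, H1···C10 is down to 2.33 Å. Next comes the hinge itself. C2-C3 goes from 1.47 Å at the outset to 1.48 Å at the top and to 1.47 Å at the finish. The angle C6-C2-C3 is 122° at the outset, 124° at the top and 122° at the finish. A turn about C4-C6 comes with the motion. The potential mimics ωB97M-V in def2-TZVPD. We turn to the energies. The scale is gas-phase electronic energy, from the starting minimum, unless noted. From this path we read a barrier of 2.4 kcal/mol in electronic energy. The barrier comes from one initial conformer. Beside it we write 3.2 kcal/mol as the free energy of activation at 298 K (low modes treated after Grimme). The end lies at 0.4 kcal/mol in electronic energy against the start, which counts as level. The free energy of the step at 298 K comes to 0.3 kcal/mol. We close the board with a limit on the path. Only this passage was computed, not the one that brings C6 past C7.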